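Look for the bonds to be made and broken in `C=[CH:4][N:9](C)[CH2:7][NH:6]O>>C[N:9]=[CH2:7].C=[CH:4][NH:6]O`: N6-C4 has to form, and N9-C4 and C7-N6 have to break. A carbon-nitrogen bond forms, two carbon-nitrogen bonds break and a carbon-nitrogen single bond becomes a double bond: this step and the other members of its class, steps that start from one molecule, taken from a public data set and computed anew, share this pattern of bonds. Membership goes by the changing bonds and by which of them share an atom, not by what else the molecule bears; the largest member has 10 non-hydrogen atoms.

What does the reactant `C=[CH:4][N:9](C)[CH2:7][NH:6]O` look like? It is one open chain with a tertiary amine at N9. Three carbons sit on N9: C4, C7 and a methyl group. What sits at C4? It is the inner carbon of a vinyl group, carrying one hydrogen and a double bond to a terminal methylene carbon. C7 is a methylene group that links N9 to N6. And N6? It bears one hydrogen and a hydroxyl group, and its third bond goes to C7. Which atoms take part in the change? At the saddle point C4, N9, C7 and N6 form a ring of four atoms. Two molecules come out of the step. One is the imine `[CH2:7]=[N:9]C`, in which C7-N9 rises to a double bond and N9 now bears two carbons, C7 and the methyl group. The other is `C=[CH:4][NH:6]O`, in which the vinyl group now stands on N6.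

Both barriers are electronic energies in the gas phase, counted from the minimum at the reactant end of the path, on geometries from B3LYP-D3(BJ)/def2-SVP. Between B3LYP-D3(BJ)/def2-SVP and ωB97M-V/def2-TZVP this step's barrier moves by -2.0 kcal/mol: from 74.3 kcal/mol to 72.3 kcal/mol. For that change the class's median is +0.1 kcal/mol over 162 steps computed alike; eight of ten lie between -2.4 kcal/mol and +4.5 kcal/mol; this step lies inside that span. A small median move, +0.1 kcal/mol: the allowance is what to mind; take the barrier at B3LYP-D3(BJ)/def2-SVP of a next step computed alike and add the median of its class; the barrier at ωB97M-V/def2-TZVP should lie within 4.4 kcal/mol of that: eight of ten or more of the counted steps lay inside. For this step the sum of 74.3 kcal/mol and the median is 74.4 kcal/mol; the barrier at ωB97M-V/def2-TZVP is 72.3 kcal/mol, 2.1 kcal/mol away, within the allowance; without the median the distance is 2.0 kcal/mol; on this step the median added makes the miss larger, not smaller. The 162 steps counted include this step.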